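On seeing `C#[C:8][C:5](=O)C/[C:4](C)=[CH:1]/N` beside `C#[C:8][CH:1](N)[C:4]1(C)C[C:5]1=O`, the forecaster thought of a skeletal rearrangement in which the changing bonds would move in one motion. The drawn structures show what has to happen. C5 is the ketone carbon and carries the alkynyl carbon C8. C4 bears the methyl group and is joined by a double bond to C1, the carbon that carries the amino group. In the product a new bond C5-C4 closes a three-membered ring that contains the ketone carbon, the bond C5-C8 is lost, and the alkynyl group sits on C1 through the new bond C1-C8. The bond C4-C1 drops to a single bond.

The forecaster reasoned that C4 would attack the ketone carbon and that the alkynyl group would be pushed off toward C1. It reasoned that the amino group should make C4 nucleophilic and should stabilise positive character on C1. To the forecaster the alkynyl carbon was a reasonable migrating group, since its sp carbon could hold negative charge during the shift. The forecaster argued that the small ring in the product and the lost conjugation of both the ynone and the enamine should make the product the costlier side. From this it inferred that the transition state would lie toward the product. The forecaster judged that breaking one bond while making two, with no catalyst and no solvent, should demand an activation energy of the kind it associated with uncatalysed pericyclic-type rearrangements. For the geometry it expected the ring-closing contact to be already advanced, while the migrating carbon was expected to be still some way from its destination.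

The geometry of the saddle point comes first. There the reacting atoms C5, C4, C1 and C8 form a ring of four atoms, and the path has a single stage. For the ring-closing bond the optimised structure has C5-C4 measuring 1.59 Å at the transition state, set against C5-C4 measuring 1.48 Å at the product end of the path. On this distance, the blind forecast of 2.00 Å for C5-C4 at the transition state came out 0.41 Å too long. The arriving alkynyl carbon is found with C1-C8 measuring 1.82 Å, and the finished bond shows C1-C8 measuring 1.47 Å at the product end of the path. The blind forecast of 2.20 Å for C1-C8 at the transition state came out 0.38 Å too long. The departing bond completes the set, with C5-C8 measuring 1.73 Å beside C5-C8 measuring 1.46 Å at the reactant end of the path.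

How far each bond has come is a matter of bond orders, and a convention is needed: by bond order is meant the Wiberg bond order in the IAO basis, by charge the IAO charge, at B3LYP-D3(BJ)/def2-SVP. In these terms C5-C4 stands at 77% of its change in bond order at the transition state, and C1-C8 stands at 53% of its change in bond order. C5-C8 stands at 43% of its change in bond order. The calculation also reports a C4-C1 bond order of 1.03. As for the sequence at the ketone carbon, along the path C5-C4 changes before C5-C8. Over the whole set, on average the three forming and breaking bonds stand at 58% of their change in bond order at the transition state, with a synchronicity of 0.83 at the transition state. Regarding the place of the saddle point on the path, the blind forecast that the transition state would be late does not hold: the transition state is central.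

The charges on the migrating carbon and on its destination can be read in pairs. C8 carries -0.06 e on C8 at the reactant end of the path and -0.13 e on C8 at the transition state. C1 carries -0.03 e on C1 at the reactant end of the path and 0.09 e on C1 at the transition state.

The energies remain, and they need a convention as well: unless something else is named, an energy here is an electronic energy at ωB97M-V/def2-TZVP on geometries from B3LYP-D3(BJ)/def2-SVP in the gas phase, and a barrier is counted from the minimum at the reactant end of the path. Between the two ends the computed profile has a reaction energy in electronic energy between the minima at the two ends of the path at ωB97M-V/def2-TZVP//B3LYP-D3(BJ)/def2-SVP in the gas phase that comes to 22.2 kcal/mol. The height of the saddle point was evaluated with three functionals. The level of the geometries yields a barrier of 74.2 kcal/mol in electronic energy above the minimum at the reactant end of the path at B3LYP-D3(BJ)/def2-SVP in the gas phase. A second functional returns a barrier of 75.3 kcal/mol in electronic energy above the minimum at the reactant end of the path at M06-2X/def2-TZVP//B3LYP-D3(BJ)/def2-SVP in the gas phase. The reference level of this discussion gives a barrier of 76.4 kcal/mol in electronic energy above the minimum at the reactant end of the path at ωB97M-V/def2-TZVP//B3LYP-D3(BJ)/def2-SVP in the gas phase. Against that value, the blind forecast of 48.0 kcal/mol for the barrier in electronic energy above the minimum at the reactant end of the path at ωB97M-V/def2-TZVP//B3LYP-D3(BJ)/def2-SVP in the gas phase came out 28.4 kcal/mol too low.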